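Student: Which bonds change when the cyclohexanone proline enamine reacts with this substrate, and how high does the barrier lie?

Tutor: Let us begin with the drawing: `Fc1ccc(cc1)/[N:9]=[CH:11]/[C@@H]([C@H](CC)C)NC(OC(C)(C)C)=O.C1[C@H]([N:5](CC1)[C:4]1CCCC[CH:3]=1)[C:10]([OH:2])=O>>CC[C@@H]([C@H]([C@@H:11]([C@@H:3]1CCCC/[C:4]1=[N+:5]1\[C@@H](CCC1)[C:10]([O-:2])=O)[NH:9]c1ccc(cc1)F)NC(OC(C)(C)C)=O)C`. What happens here is an addition of a proline enamine to an imine.

Look at the groups around the reacting atoms. C11 carries one hydrogen and is double-bonded to N9, and N9 bears the fluorophenyl ring. The carbon next to C11 carries a carbamate nitrogen and a branched butyl group. On the other side, C3 carries one hydrogen and is double-bonded to C4. C4 is bonded to N5, the ring nitrogen of the proline unit. The carbon next to N5 bears the carboxylic acid group, where O2 holds H2.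

Now compare the two sides. C11-C3 forms, N9-H2 forms and H2-O2 breaks. C4-C3 becomes a single bond, N5-C4 becomes a double bond and C11-N9 becomes single. The product is drawn with a positive charge on N5 and a negative charge on O2.

From these structures the forecaster reasoned that charge separation would be costly unless H2 moved along with the carbon-carbon bond formation. It expected H2 to sit closer to N9 than to O2. It reasoned that the charged product would gain little stabilisation. It therefore expected a fairly late transition state with C11-C3 long but well engaged. The forecaster thought the contact between two large partners would repay much of the intrinsic cost of the step. The branched substituent next to C11 should add some cost. The forecaster concluded that the height would lie slightly above the separated reactants.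

Now the transition state itself. The optimised structure has 2.43 Å for C11-C3 and 1.09 Å for N9-H2 and 1.50 Å for H2-O2 at the saddle. For the new carbon-carbon bond, the guess of 2.05 Å for C11-C3 was 0.38 Å too short. The guess of 1.20 Å for N9-H2 was 0.11 Å too long.

Next, the bonds themselves: bond orders are of Wiberg's kind, computed with GFN2-xTB. For the bonds that form or break, the computation finds C11-C3 with a bond order of 0.25 at the saddle point, N9-H2 with a bond order of 0.72 and H2-O2 with a bond order of 0.15. The bonds drawn with a change of order show C4-C3 with a bond order of 1.45, N5-C4 with a bond order of 1.31 and C11-N9 with a bond order of 1.45.

So how high is the climb? Here counting starts at the separate molecules, with gas-phase electronic energy, unless noted. The origin of both energies and geometries is OrbMol v2, which is a neural network potential. This step has a 7.0 kcal/mol barrier. The blind guess of 3.0 kcal/mol for the barrier ended up 4.0 kcal/mol too low. For the step as a whole, the computation shows a reaction energy of -18.4 kcal/mol, between the separated, relaxed molecules of both sides. The path was traced from a single initial conformer. The potential aims to copy ωB97M-V in def2-TZVPD. The energy of the saddle point was lowered by three tenths of a kcal/mol, to agree with DFT on similar steps.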